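The reaction is `C/[CH:6]=[C:3](/C)[C:9](N)=[CH2:2].[H][H]>>C[CH2:6]/[C:3](C)=[C:9](\N)[CH3:2]`. In the diene `[CH2:2]=[C:9](N)/[C:3](C)=[CH:6]\C` the four carbon atoms C2, C9, C3 and C6 form the conjugated chain. C2 is an unsubstituted methylene end. C9 carries the amino group, C3 carries a methyl group, and C6 carries a methyl group and one hydrogen atom. The second reactant is dihydrogen, `[H][H]`, made of Ha and Hb. In the product `C[CH2:6]/[C:3](C)=[C:9](/[CH3:2])N` each end of the chain holds a new hydrogen atom. C6-Ha forms and C2-Hb forms, while Ha-Hb breaks. C2-C9 drops to a single bond, C9-C3 rises to a double bond, and C6-C3 drops to a single bond. The reacting atoms C2, C9, C3, C6, Ha and Hb make up a ring of six atoms at the transition state.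

From the structures alone, the forecaster reasoned that a strong and non-polar bond between two hydrogen atoms would have to be stretched considerably before the carbon atoms could take over its electrons. The diene would also have to bring its two ends close enough to span the small molecule, so the climb was expected to be costly. The forecaster thought that the amino group on C9 would push electron density toward C2. Hb was therefore expected to start moving toward C2 as a proton-like hydrogen, and Ha was expected to be handed to C6 afterwards as the hydride-like partner. The forecaster concluded that C2-Hb would change before Ha-Hb. The forecaster pictured a single transition state with no shoulder, so the path should run in one stage. The forecaster judged that the reaction energy would be small and the bond reorganisation considerable, so the transition state should be central.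

Two conventions come before the path is followed. For the energies, what follows is electronic energy at B3LYP-D3(BJ)/def2-SVP in the gas phase wherever nothing else is named, with each barrier counted from the complex of the two partners. For the bonds, by bond order is meant the Wiberg bond order in the IAO basis.

The place to look near the reactant end is the gap between each hydrogen atom and its carbon terminus, next to the bond within dihydrogen: at 4% of the stretch of the path in which the bonds change the electronic energy at B3LYP-D3(BJ)/def2-SVP in the gas phase is 22.5 kcal/mol above the complex of the two partners, with C6-Ha at 2.15 Å (bond order 0.04), C2-Hb at 2.04 Å (0.06), Ha-Hb at 0.79 Å (0.91). The next question is how high the path goes and where its top lies. At the saddle point the calculation gives a barrier of 45.6 kcal/mol in electronic energy above the complex of the two partners at B3LYP-D3(BJ)/def2-SVP in the gas phase. On the same geometry, the second level yields a barrier of 53.2 kcal/mol in electronic energy above the complex of the two partners at ωB97M-V/def2-TZVP//B3LYP-D3(BJ)/def2-SVP in the gas phase. As to the height, the blind forecast of 45.0 kcal/mol for the barrier in electronic energy above the complex of the two partners at B3LYP-D3(BJ)/def2-SVP in the gas phase came out 0.6 kcal/mol too low, which counts as a hit. The location of the top is given in terms of the bond changes: the transition state lies at 61% of the stretch of the path in which the bonds change. The blind forecast that the transition state would be central holds: judged by how far the bond changes have come, the transition state is central.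

Beyond the top the same three distances are worth reading again, now on the product side: at 78% of the stretch of the path in which the bonds change the electronic energy at B3LYP-D3(BJ)/def2-SVP in the gas phase is 35.8 kcal/mol above the complex of the two partners, with C6-Ha at 1.38 Å (bond order 0.71), C2-Hb at 1.29 Å (0.75), Ha-Hb at 1.40 Å (0.14). What remains is the sequence of the bond changes and the number of stages. For the two new bonds to carbon, along the path C2-Hb and C6-Ha change together. Turning to the bond that is given up, the blind forecast that C2-Hb would change before Ha-Hb along the path does not hold: along the path Ha-Hb and C2-Hb change together. Concerning the form of the profile, the forecast that the path would run in one stage holds: the path has a single stage.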